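`CN(C)/[N:2]=[C:1](\C)[C:6](C)=O`

In this molecule C1 carries a methyl group and an acetyl group, C6 being the acetyl carbon, and the neighbouring N2 carries a dimethylamino group: `CN(C)/[N:2]=[C:1](\C)[C:6](C)=O>>CN(C)/[N+:2]([C:6](C)=O)=[C-:1]\C`. In this step, as in every member of its class, a carbon-nitrogen bond forms and a carbon-carbon bond breaks; the members are steps that start from one molecule, all from two public data sets and recomputed here. In the steps of one class the same bonds change and the same ones share an atom; the members have at most 10 non-hydrogen atoms.

The reactant is an open chain, the dimethylhydrazone of a diketone, with one carbonyl group as the acetyl group. C1 is joined to N2 by a double bond and to C6 by a single bond. C6 has three neighbours: C1, its methyl carbon and the carbonyl oxygen, to which it is doubly bonded. N2 has two neighbours, C1 and the amino nitrogen, which bears the two methyl groups. Along the chain C6, C1, N2, the atom in the middle is C1, and both bonds of this step involve C6: C6-C1 breaks and C6-N2 forms. The acetyl group shifts from C1 to the adjacent N2 in the same step. In the product, N2 has three neighbours, the acetyl group, the dimethylamino group and C1, and bears a formal positive charge. C1 is left with two neighbours, its methyl group and N2, and bears a formal negative charge.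

Counted from the minimum at the reactant end of the path: electronic energies, gas phase, geometries from B3LYP-D3(BJ)/def2-SVP throughout. At B3LYP-D3(BJ)/def2-SVP this step's barrier is 61.8 kcal/mol, at ωB97M-V/def2-TZVP 58.1 kcal/mol: a move by -3.7 kcal/mol. In its class, 297 steps computed alike, the same change comes to -1.9 kcal/mol in the median and to between -5.2 kcal/mol and +5.7 kcal/mol in eight of ten: this step lies inside that span. A median move of -1.9 kcal/mol against an allowance of 7.6 kcal/mol: on a next step of this class computed alike the median settles little; the barrier at B3LYP-D3(BJ)/def2-SVP with the median added came within that allowance of the barrier at ωB97M-V/def2-TZVP in eight of ten or more of these steps. This step's own barriers, 61.8 kcal/mol at B3LYP-D3(BJ)/def2-SVP and 58.1 kcal/mol at ωB97M-V/def2-TZVP, differ by 3.7 kcal/mol; the class's median added gives a sum of 59.9 kcal/mol, 1.8 kcal/mol away: within the allowance. This step belongs to the 297 steps counted.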